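`C/[CH:7]=[CH:5]/[CH2:3][CH2:1]/[CH:6]=[CH:2]/C(N)=O>>C[C@@H:7]([CH:5]=[CH2:3])[C@@H:2](C(N)=O)[CH:6]=[CH2:1]`

`C/[CH:7]=[CH:5]/[CH2:3][CH2:1]/[CH:6]=[CH:2]/c1ccco1>>C[C@@H:7]([CH:5]=[CH2:3])[C@@H:2](c1ccco1)[CH:6]=[CH2:1]`

The two reactions drawn here belong to one class: read from left to right, each is a Cope rearrangement.

The single change between the two structures is the group on C2: the carbamoyl member carries a carbamoyl group there, a carbonyl carbon bearing an amino group, and the 2-furyl member carries a furan ring, bonded through the ring carbon next to the ring oxygen. Everything else in the two reactants is the same. Each is an open-chain diene with the carbon sequence C7, C5, C3, C1, C6, C2: a double bond C7-C5, drawn trans, with a methyl group on C7; two methylene carbons, C3 and C1; and a double bond C6-C2, also drawn trans. In both reactions a new bond C7-C2 forms and C3-C1 breaks. In the same step C7-C5 drops to a single bond, C6-C2 drops to a single bond, C5-C3 rises to a double bond and C1-C6 rises to a double bond. The changed group sits directly on an atom that gains a bond, at one end of the reacting chain of six atoms. Each product is again an open-chain diene, with C7 and C2 as neighbouring stereocentres: C7 bears the methyl group and the vinyl group C5-C3, and C2 bears the changed group and the vinyl group C6-C1.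

No lower barrier is named where the two lie within 1.0 kcal/mol; no structure is optimised anew in the solvent model: the geometries are the gas-phase ones; for either member a barrier is the height above the reactant at its lowest located minimum; the barriers are given in electronic energy, all of them at B3LYP-D3(BJ)/def2-SVP. In the gas phase one finds a barrier of 32.1 kcal/mol for the carbamoyl member and of 34.3 kcal/mol for the 2-furyl member, a gap of 2.2 kcal/mol with the carbamoyl member as the lower. In a conductor-like polarizable continuum model of acetonitrile, the carbamoyl member has a barrier of 32.5 kcal/mol and the 2-furyl member one of 34.5 kcal/mol: the two lie 2.0 kcal/mol apart, and the carbamoyl member has the lower barrier. Set against the gas phase, the conductor-like model of acetonitrile moves the carbamoyl member's barrier by +0.4 kcal/mol and the 2-furyl member's by +0.2 kcal/mol; the gap between the two, counted as the 2-furyl member's barrier less the carbamoyl member's, changes from +2.2 kcal/mol to +2.0 kcal/mol, by 0.2 kcal/mol. Among 249 counted pairs that 192 reactions of the class form, the median size of a barrier's move is 0.2 kcal/mol, that of a gap's move 0.3 kcal/mol; 0.5 kcal/mol or less is the move of eight gaps in ten; counted over the 150 pairs whose gap is called in the gas phase: the same order in the conductor-like model of acetonitrile in 144, the other order in none, too close to call in 6; the count takes in this pair too. Where a further pair of the class comes in, the gap in the conductor-like model of acetonitrile is estimated as the gap in the gas phase, plus or minus 0.5 kcal/mol in eight cases of ten; a barrier's own median move, 0.2 kcal/mol, does not exceed a gap's 0.3 kcal/mol; these numbers leave aside how near the continuum model comes to the truth. This pair's own move of the gap, 0.2 kcal/mol, lies within the 0.5 kcal/mol that covers eight cases of ten; and the order stands: the lower barrier is the carbamoyl member's in the gas phase and in the conductor-like model of acetonitrile.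

How often such an estimate holds was counted on some computed cases of the class; for further cases it may hold less often.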